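Let us begin in front of the bare structures. On the board we have `O=[c:5]1[o:4][n:6][c:9](-[c:7]2ccccc2C(F)(F)F)[o:3]1>>O=[C:5]=[O:4].FC(F)(F)c1cccc[c:7]1[N:6]=[C:9]=[O:3]`. The forecaster's first thought was that the ring would come apart in one concerted event.

Before we follow that thought, we read what is drawn. The ring on the left has five atoms. Going round it we meet C5, O4, N6, C9 and O3, and C5 also carries an oxygen outside the ring. C9 is joined to C7 of an aryl ring, and the trifluoromethyl group stands on the carbon next to C7. On the right we have `O=[C:5]=[O:4]` and `[O:3]=[C:9]=[N:6][c:7]1ccccc1C(F)(F)F`. The step drawn here, read from left to right, is a loss of carbon dioxide from a dioxazolone to an isocyanate (the Lossen type). Comparing the two sides, C7-N6 forms, while C7-C9, N6-O4 and C5-O3 break. C9-O3 rises to a double bond, and O4-C5 rises to a double bond too. So the aryl ring ends up on N6, and C5 leaves with O4 and the outer oxygen.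

Now let us retell the forecaster's reasoning. The forecaster reasoned that N6-O4 would be a weak bond and the trigger of the whole event. The forecaster pictured the aryl group moving from C9 to N6 with its bonding pair, toward an electron-poor nitrogen. It argued that the withdrawing trifluoromethyl group should slow that migration somewhat. The forecaster guessed a height for the barrier from those ideas.

The forecaster expected N6-O4 to be largely broken at the transition state. It reasoned that C5-O3 would be clearly lengthened but partly bonded, since the loss of carbon dioxide should trail that cleavage. It reasoned that C7 would have only begun to approach N6, since the migration should complete once the leaving fragment departed. The forecaster concluded that the transition state would be central, with the cleavage of N6-O4 advanced and the other two changes incomplete.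

Now we take up the calculation. What follows is electronic energy at ωB97M-V/def2-TZVP on geometries from B3LYP-D3(BJ)/def2-SVP in the gas phase wherever nothing else is named, with each barrier counted from the reactant at its lowest located minimum. The balance of the drawn step is a reaction energy in electronic energy between the separate, relaxed molecules of the two sides at ωB97M-V/def2-TZVP//B3LYP-D3(BJ)/def2-SVP in the gas phase that comes to -42.6 kcal/mol. Between the two ends stands the saddle point, with a barrier of 42.5 kcal/mol in electronic energy above the reactant at its lowest located minimum at ωB97M-V/def2-TZVP//B3LYP-D3(BJ)/def2-SVP in the gas phase. The blind forecast of 35.0 kcal/mol for the barrier in electronic energy above the reactant at its lowest located minimum at ωB97M-V/def2-TZVP//B3LYP-D3(BJ)/def2-SVP in the gas phase came out 7.5 kcal/mol too low.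

What sort of point is it? The optimised structure has a single imaginary frequency of 423i cm-1. We begin with the bond that forms. The path ends with C7-N6 at 1.38 Å at the product end of the path, and the saddle point holds C7-N6 at 2.15 Å at the transition state. The forecast of 2.10 Å for C7-N6 came out 0.05 Å too short, which counts as a hit.

Next comes the link between the departing carbon and the ring oxygen that stays behind. The path opens with C5-O3 at 1.38 Å at the reactant end of the path, and the saddle point holds C5-O3 at 2.14 Å at the transition state. The forecast of 1.85 Å for C5-O3 came out 0.29 Å too short.

Two distances remain on our list. The nitrogen-oxygen bond runs from N6-O4 at 1.40 Å at the reactant end of the path to N6-O4 at 1.91 Å at the transition state. The bond that the aryl ring leaves runs from C7-C9 at 1.47 Å at the reactant end of the path to C7-C9 at 1.54 Å at the transition state.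

Before we go on to the electrons, we fix our terms. By bond order is meant the Wiberg bond order in the IAO basis, by charge the IAO charge, at B3LYP-D3(BJ)/def2-SVP. Let us look at the two ring oxygens. The path opens with O3 with a charge of -0.30 e at the reactant end of the path, and the saddle point carries O3 with a charge of -0.46 e at the transition state. The other ring oxygen runs from O4 with a charge of -0.20 e at the reactant end of the path to O4 with a charge of -0.29 e at the transition state.

What moves in the imaginary mode? N6-O4 makes up 43% of the stretching of the four forming and breaking bonds in the imaginary mode, and C5-O3 makes up 35% of the stretching of the four forming and breaking bonds in the imaginary mode. C7-N6 makes up 21% of the stretching of the four forming and breaking bonds in the imaginary mode, and C7-C9 makes up 1% of the stretching of the four forming and breaking bonds in the imaginary mode.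

Now we write the bond orders on the board. The two bonds that leave the ring atoms of nitrogen and carbon show a bond order of 0.37 for N6-O4 at the transition state and a bond order of 0.19 for C5-O3. The aryl ring's two contacts show a bond order of 0.16 for C7-N6 and a bond order of 0.84 for C7-C9. The two links that end as double bonds show a bond order of 1.51 for C9-O3 and a bond order of 1.67 for O4-C5.

How far has each bond come? N6-O4 has covered 64% of the way to its product bond order, and C5-O3 has covered 80% of the way to its product bond order. So the forecaster's guess that the cleavage of C5-O3 would trail that of N6-O4 does not hold. C7-N6 has covered 14% of the way to its product bond order, and C7-C9 has covered 21% of the way to its product bond order. The four forming and breaking bonds have made 45% of their change in bond order on average, and the calculation reports a synchronicity of 0.60 at the transition state. On the look of the saddle point, the blind forecast that the transition state would be central holds: the transition state is central.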